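Which bonds have to be made and broken, by atom label, in `CC(C)(c1ccc(Cl)cc1)[C:9]#[CH:1].C[S:7][OH:5]>>CC(C)(c1ccc(Cl)cc1)[C:9](=[CH2:1])[S@:7](C)=[O:5]`? C1-H5 and C9-S7 form, and O5-H5 breaks. The step drawn here, read from left to right, is a syn addition of a sulfenic acid to an alkyne over five centres, giving the vinyl sulfoxide.

What are the two molecules? The alkyne `[CH:1]#[C:9]C(C)(C)c1ccc(Cl)cc1` ends in C1, which carries one hydrogen. Its other alkyne carbon, C9, is joined to a carbon bearing two methyl groups and a para-chlorophenyl group. In the sulfenic acid `C[S:7][OH:5]`, S7 carries a methyl group and O5, and O5 carries H5.

Where does each atom end up? H5 passes from O5 to C1, and C1 becomes a methylene end with two hydrogens. S7 takes C9 as a third partner beside its methyl group and O5. In the product `[CH2:1]=[C:9]([S@:7](C)=[O:5])C(C)(C)c1ccc(Cl)cc1`, C9 carries S7 and the carbon with the two methyl groups, while C1 carries hydrogens alone.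

What becomes of the multiple bonds? C1-C9, drawn triple in the alkyne, is drawn double in the vinyl sulfoxide. The sulfur-oxygen bond, drawn single in the acid, is drawn double in the sulfoxide, where O5 has no hydrogen. S7 is drawn there as a stereocentre, with the methyl group, O5 and C9 around it.

All barriers rest on electronic energies from B3LYP-D3(BJ)/def2-SVP; each barrier stands above the separated molecules; the geometries are those optimised in the gas phase, and a solvent model enters by single-point energies on them. From the gas phase to a conductor-like polarizable continuum model of toluene this step's barrier goes from 3.4 kcal/mol to 5.3 kcal/mol, and the shift is +1.9 kcal/mol. In the class as counted, 338 steps, the shift of the barrier has +1.8 kcal/mol as its median and +1.4 kcal/mol to +2.1 kcal/mol as the span of eight in ten; this step is one of the counted; it lies within that span. As for a further step of this class, its barrier in the gas phase plus 1.8 kcal/mol stands for the one in the conductor-like model of toluene, the margin being 0.4 kcal/mol, the span's greatest distance from the median; that margin is on the change of medium alone. Taking this step as the case, 3.4 kcal/mol plus 1.8 kcal/mol is 5.2 kcal/mol; computed in the conductor-like model of toluene, the barrier is 5.3 kcal/mol; the two lie 0.1 kcal/mol apart, inside the margin; had nothing been added, 1.9 kcal/mol would lie between the two.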